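Here is the step I have to think through: `O=C1CC[N+:6](=[CH2:2])[N-:9]1.C/[CH:5]=[CH:7]/C=O>>C[C@@H:5]1[N:9]2C(=O)CC[N:6]2[CH2:2][C@H:7]1C=O`. I start with the left partner. It holds a five-membered ring with a carbonyl group. N6 carries a formal positive charge and a methylene end, C2. N9 carries a formal negative charge and sits next to the ring carbonyl. Now the right partner. C5 carries a methyl group. C7 carries a formyl group.

I pair the ends as drawn. Two bonds form: C2-C7 and N9-C5. C2-N6 drops to a single bond. C7-C5 drops to a single bond. The drawn product has two five-membered rings sharing an edge.

The step drawn here, read from left to right, is a 1,3-dipolar cycloaddition of an azomethine imine to an alkene.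

How high is the barrier? Which energy do I mean by that word? And from where do I count? I settle the convention before I quote anything. What follows is electronic energy at ωB97M-V/def2-TZVP on geometries from B3LYP-D3(BJ)/def2-SVP in the gas phase, with each barrier counted from the separated molecules, wherever nothing else is named. The plain climb of this step is a barrier that comes to 2.8 kcal/mol in electronic energy above the separated molecules at ωB97M-V/def2-TZVP//B3LYP-D3(BJ)/def2-SVP in the gas phase.

Now I add the vibrational terms, one at a time. Zero-point energy goes in, and the step has a barrier that comes to 4.9 kcal/mol in electronic energy with zero-point energy above the separated molecules at ωB97M-V/def2-TZVP//B3LYP-D3(BJ)/def2-SVP in the gas phase. Enthalpy comes next, and I write down a barrier that comes to 4.0 kcal/mol in enthalpy above the separated molecules at ωB97M-V/def2-TZVP//B3LYP-D3(BJ)/def2-SVP in the gas phase. With free energy in hand, I hold a barrier that comes to 18.6 kcal/mol in free energy (harmonic, 1 atm) above the separated molecules at ωB97M-V/def2-TZVP//B3LYP-D3(BJ)/def2-SVP in the gas phase.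

I change the low modes now. After Grimme, each vibration's entropy lies between that of a harmonic oscillator and that of a free rotor, the softer vibration closer to the rotor, while zero-point energy and enthalpy stay harmonic. That treatment brings a barrier that comes to 18.7 kcal/mol in free energy (low modes after Grimme, 1 atm) above the separated molecules at ωB97M-V/def2-TZVP//B3LYP-D3(BJ)/def2-SVP in the gas phase.

One switch remains: the standard state. With harmonic modes I get a barrier that comes to 16.7 kcal/mol in free energy (harmonic, 1 M) above the separated molecules at ωB97M-V/def2-TZVP//B3LYP-D3(BJ)/def2-SVP in the gas phase. With the Grimme treatment I get a barrier that comes to 16.8 kcal/mol in free energy (low modes after Grimme, 1 M) above the separated molecules at ωB97M-V/def2-TZVP//B3LYP-D3(BJ)/def2-SVP in the gas phase.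

Now the zero. Every number so far starts from the separated molecules. What if the two partners already sit together in their complex? Starting there, the step has a barrier that comes to 11.5 kcal/mol in electronic energy above the complex of the two partners at ωB97M-V/def2-TZVP//B3LYP-D3(BJ)/def2-SVP in the gas phase. From that same start, the free-energy count with the Grimme treatment shows a barrier that comes to 13.6 kcal/mol in free energy (low modes after Grimme, 1 M) above the complex of the two partners at ωB97M-V/def2-TZVP//B3LYP-D3(BJ)/def2-SVP in the gas phase.

Where does the step lead? It ends at the bicyclic product.

The smaller basis gives a reaction energy that comes to -24.5 kcal/mol in electronic energy between the minima at the two ends of the path at B3LYP-D3(BJ)/def2-SVP in the gas phase.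

The calculation finds a reaction energy that comes to -30.8 kcal/mol in electronic energy between the minima at the two ends of the path at ωB97M-V/def2-TZVP//B3LYP-D3(BJ)/def2-SVP in the gas phase.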